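In the reaction as drawn, `C[C:1]1=[CH:3][C:5](=O)[C@H:6]1c1ccco1>>C/[C:1]([CH:3]=[C:5]=O)=[CH:6]\c1ccco1`, a ring of four carbons carries a methyl group on C1 and a furan ring on C6. C3 bears one hydrogen, and C5, which lies between C3 and C6, carries the carbonyl oxygen. C6 also bears one hydrogen. On the right of the arrow the ring is gone: an open chain runs from the furan ring through C6, C1, C3 and C5 to the oxygen, and the methyl group is still on C1. Reading the two sides against each other, C5-C6 breaks, C5-C3 rises to a double bond, C1-C6 rises to a double bond and C3-C1 drops to a single bond.

The step drawn here, read from left to right, is an electrocyclic ring opening of a cyclobutenone to a vinylketene.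

The saddle point and the minima on both sides of it were optimised at B3LYP-D3(BJ)/def2-SVP, and every other level named here is a single point on those structures. How high is the barrier at the level of the geometry? What does each other level give for this saddle point? How far does each of them stand from the level of the geometry?

Barriers are counted from the minimum at the reactant end of the path; unless something else is named they are given in electronic energy, in the gas phase, at B3LYP-D3(BJ)/def2-SVP. At the level of the geometry, the step has a barrier of 19.1 kcal/mol in electronic energy above the minimum at the reactant end of the path at B3LYP-D3(BJ)/def2-SVP in the gas phase. With the dispersion term left out, the calculation arrives at a barrier of 19.4 kcal/mol in electronic energy above the minimum at the reactant end of the path at B3LYP/def2-SVP//B3LYP-D3(BJ)/def2-SVP in the gas phase. Changing the basis set, with the dispersion term back in place, gives a barrier of 19.5 kcal/mol in electronic energy above the minimum at the reactant end of the path at B3LYP-D3(BJ)/6-31G(d)//B3LYP-D3(BJ)/def2-SVP in the gas phase. Turning to another functional on that basis set, the step has a barrier of 23.9 kcal/mol in electronic energy above the minimum at the reactant end of the path at M06-2X/6-31G(d)//B3LYP-D3(BJ)/def2-SVP in the gas phase. The last of the levels brings a barrier of 24.1 kcal/mol in electronic energy above the minimum at the reactant end of the path at ωB97M-V/def2-TZVP//B3LYP-D3(BJ)/def2-SVP in the gas phase.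

Now the two ends of the path. The level of the geometry has a reaction energy in electronic energy between the minima at the two ends of the path at B3LYP-D3(BJ)/def2-SVP in the gas phase that comes to -4.2 kcal/mol. With the dispersion term left out, there is a reaction energy in electronic energy between the minima at the two ends of the path at B3LYP/def2-SVP//B3LYP-D3(BJ)/def2-SVP in the gas phase that comes to -4.3 kcal/mol. The change of basis set brings a reaction energy in electronic energy between the minima at the two ends of the path at B3LYP-D3(BJ)/6-31G(d)//B3LYP-D3(BJ)/def2-SVP in the gas phase that comes to -2.8 kcal/mol. The next level has a reaction energy in electronic energy between the minima at the two ends of the path at M06-2X/6-31G(d)//B3LYP-D3(BJ)/def2-SVP in the gas phase that comes to -0.5 kcal/mol, and the last one has a reaction energy in electronic energy between the minima at the two ends of the path at ωB97M-V/def2-TZVP//B3LYP-D3(BJ)/def2-SVP in the gas phase that comes to 0.2 kcal/mol.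

What remains is the size of each shift in the barrier. As for the dispersion term, at B3LYP-D3(BJ)/def2-SVP, in electronic energy, the D3(BJ) dispersion term moves the barrier, counted from the minimum at the reactant end of the path, by 0.3 kcal/mol, which counts as about the same. Turning to the basis set, set against B3LYP-D3(BJ)/def2-SVP, B3LYP-D3(BJ)/6-31G(d)//B3LYP-D3(BJ)/def2-SVP moves the barrier, counted from the minimum at the reactant end of the path, by 0.4 kcal/mol, which counts as about the same, both in electronic energy in the gas phase. Of the two remaining levels, the first comes in this way: set against B3LYP-D3(BJ)/def2-SVP, M06-2X/6-31G(d)//B3LYP-D3(BJ)/def2-SVP raises the barrier, counted from the minimum at the reactant end of the path, by 4.8 kcal/mol, both in electronic energy in the gas phase. Finally, set against B3LYP-D3(BJ)/def2-SVP, ωB97M-V/def2-TZVP//B3LYP-D3(BJ)/def2-SVP raises the barrier, counted from the minimum at the reactant end of the path, by 5.0 kcal/mol, both in electronic energy in the gas phase.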